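Let us begin, class, with what you can read off the two drawn molecules. The furan `Br[c:3]1o[cH:1][cH:8][cH:7]1` is a ring of five atoms; its oxygen is flanked by C3 and C1. C3 bears the bromine, C1 bears only a hydrogen, and C7 and C8 make up the back of the ring. The alkene `CO/[CH:2]=[CH:9]/C#N` carries a methoxy group on C2 and a cyano group on C9.

Which bonds must change to reach `CO[C@H:2]1[C@H:1]2O[C@:3](Br)([CH:7]=[CH:8]2)[C@@H:9]1C#N`? Two bonds form: C3-C9 is a new bond, and C1-C2 is a new bond. So the brominated carbon is joined to the carbon with the cyano group, and the unsubstituted end of the furan is joined to the carbon with the methoxy group. C9-C2 drops to a single bond. C7-C8 rises to a double bond. The oxygen stays bonded to C1 and C3 and becomes the bridge of the bicyclic product.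

What does the saddle point look like? There the reacting atoms C1, C2, C9, C3, C7 and C8 form a ring of six atoms, and the approach is endo. The saddle point and the minima on both sides were optimised at B3LYP-D3(BJ)/def2-SVP in the gas phase; every other level you will hear about is a single point on those structures.

Now the open questions. How high is the barrier? And how does the number differ when the same structures are evaluated at another level? You need a convention for that: barriers are counted from the separated molecules; unless something else is named they are given in electronic energy, in the gas phase, at B3LYP-D3(BJ)/def2-SVP.

At the geometry's own level the calculation finds a 23.3 kcal/mol barrier in electronic energy above the separated molecules at B3LYP-D3(BJ)/def2-SVP in the gas phase. What about the balance between the two sides? Here you get a -3.5 kcal/mol reaction energy in electronic energy between the separate, relaxed molecules of the two sides at B3LYP-D3(BJ)/def2-SVP in the gas phase.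

Take the next basis set by name. The single points yield a 22.1 kcal/mol barrier in electronic energy above the separated molecules at B3LYP-D3(BJ)/6-31G(d)//B3LYP-D3(BJ)/def2-SVP in the gas phase. Against the starting level, going from B3LYP-D3(BJ)/def2-SVP to B3LYP-D3(BJ)/6-31G(d)//B3LYP-D3(BJ)/def2-SVP, in electronic energy in the gas phase, lowers the barrier, counted from the separated molecules, by 1.2 kcal/mol. The reaction energy comes out as a -6.5 kcal/mol reaction energy in electronic energy between the separate, relaxed molecules of the two sides at B3LYP-D3(BJ)/6-31G(d)//B3LYP-D3(BJ)/def2-SVP in the gas phase.

Then the third level. For the same step you now read a 27.2 kcal/mol barrier in electronic energy above the separated molecules at B3LYP-D3(BJ)/def2-TZVP//B3LYP-D3(BJ)/def2-SVP in the gas phase, beside a -0.1 kcal/mol reaction energy in electronic energy between the separate, relaxed molecules of the two sides at B3LYP-D3(BJ)/def2-TZVP//B3LYP-D3(BJ)/def2-SVP in the gas phase. And the shift? In the computed numbers, going from B3LYP-D3(BJ)/def2-SVP to B3LYP-D3(BJ)/def2-TZVP//B3LYP-D3(BJ)/def2-SVP, in electronic energy in the gas phase, raises the barrier, counted from the separated molecules, by 3.9 kcal/mol. Outside that comparison, ωB97M-V/def2-TZVP, which benchmarks usually find more accurate, gives this step a barrier of 26.5 kcal/mol and a reaction energy of -10.2 kcal/mol on the same geometries.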